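`Cl[C:1]#[N+:7][O-:8].CS[C:9]1=[CH:3]C(=O)C=CC1=O`

Five atoms make up the ring in which the bonds change, C1, N7 and O8 of one molecule and C3 and C9 of the other, in the step `Cl[C:1]#[N+:7][O-:8].CS[C:9]1=[CH:3]C(=O)C=CC1=O>>CS[C@@:9]12C(=O)C=CC(=O)[C@@H:3]1[C:1](Cl)=[N:7][O:8]2`.

The step drawn here, read from left to right, is a 1,3-dipolar cycloaddition of a nitrile oxide to an alkene.

C1 carries the chlorine atom, and C9 carries the methylthio group. Two bonds form, C1-C3 and O8-C9. As drawn, C1-N7 goes from a triple bond to a double bond, and C3-C9 drops to a single bond. How high is the barrier on the way to this ring? What becomes of that number when the kind of energy changes, and from where is it counted?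

Energies are given in electronic energy at ωB97M-V/def2-TZVP//B3LYP-D3(BJ)/def2-SVP in the gas phase and a barrier is counted from the separated molecules, unless something else is named. In this bare electronic energy the step has a 3.6 kcal/mol barrier at ωB97M-V/def2-TZVP//B3LYP-D3(BJ)/def2-SVP in the gas phase, in electronic energy, above the separated molecules.

What does the motion of the nuclei do to this number? Zero-point energy comes in next, and with it the step has a 4.3 kcal/mol barrier at ωB97M-V/def2-TZVP//B3LYP-D3(BJ)/def2-SVP in the gas phase, in electronic energy with zero-point energy, above the separated molecules. Enthalpy is the following kind of energy, and here the step shows a 3.4 kcal/mol barrier at ωB97M-V/def2-TZVP//B3LYP-D3(BJ)/def2-SVP in the gas phase, in enthalpy, above the separated molecules.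

Where does the barrier stand once free energy is the measure? The calculation arrives at an 18.6 kcal/mol barrier at ωB97M-V/def2-TZVP//B3LYP-D3(BJ)/def2-SVP in the gas phase, in free energy (harmonic, 1 atm), above the separated molecules.

How are the soft vibrations handled? The treatment of low modes after Grimme gives each vibration an entropy between that of a harmonic oscillator and that of a free rotor, nearer the rotor the softer the vibration, while zero-point energy and enthalpy stay harmonic. Treated in this way, the step has a 17.5 kcal/mol barrier at ωB97M-V/def2-TZVP//B3LYP-D3(BJ)/def2-SVP in the gas phase, in free energy (low modes after Grimme, 1 atm), above the separated molecules.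

One choice remains within free energy, the standard state. With a molar standard state, the harmonic treatment gives a 16.7 kcal/mol barrier at ωB97M-V/def2-TZVP//B3LYP-D3(BJ)/def2-SVP in the gas phase, in free energy (harmonic, 1 M), above the separated molecules. The low modes after Grimme, at that same standard state, give a 15.6 kcal/mol barrier at ωB97M-V/def2-TZVP//B3LYP-D3(BJ)/def2-SVP in the gas phase, in free energy (low modes after Grimme, 1 M), above the separated molecules.

From where is the climb counted? The two molecules can stand apart, or they can sit in the complex that they form at the reactant end of the path. From that complex the step has an 11.5 kcal/mol barrier at ωB97M-V/def2-TZVP//B3LYP-D3(BJ)/def2-SVP in the gas phase, in electronic energy, above the complex of the two partners. In free energy, the same starting point gives a 13.6 kcal/mol barrier at ωB97M-V/def2-TZVP//B3LYP-D3(BJ)/def2-SVP in the gas phase, in free energy (harmonic, 1 M), above the complex of the two partners.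

How far apart do the two zeros lie? Counted from the complex of the two partners the barrier in electronic energy at B3LYP-D3(BJ)/def2-SVP in the gas phase is 10.0 kcal/mol higher than counted from the separated molecules. The depth of the complex is no sharp number here: in a double-zeta basis close partners borrow each other's basis functions, and that lowers both the complex and the transition state by a few kcal/mol against the separated molecules.

Where does the step lead, once the ring is closed? The path shows a -32.9 kcal/mol reaction energy at B3LYP-D3(BJ)/def2-SVP in the gas phase, in electronic energy, between the minima at the two ends of the path. The step ends on a -43.8 kcal/mol reaction energy at ωB97M-V/def2-TZVP//B3LYP-D3(BJ)/def2-SVP in the gas phase, in electronic energy, between the minima at the two ends of the path.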